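The question is which bonds change, and between which labelled atoms, when the two molecules of this step combine. As drawn in `COC(=O)[c:5]1c(=O)o[cH:3][cH:9][cH:4]1.C[C:8]([N+](=O)[O-])=[CH2:7]>>COC(=O)[C@@:5]12C(=O)O[C@@H:3]([CH:9]=[CH:4]1)[C@@:8](C)([N+](=O)[O-])[CH2:7]2`, C5 of the pyrone carries a methyl ester group and stands next to the lactone carbonyl carbon, C3 carries one hydrogen and stands next to the ring oxygen, C8 of the alkene carries a methyl group and a nitro group, and C7 is a methylene end. As drawn, from left to right, this step is a Diels-Alder reaction of a 2-pyrone with an alkene. The pyrone, `COC(=O)[c:5]1[cH:4][cH:9][cH:3]oc1=O`, is a six-membered ring of five carbons and one oxygen. Its ring double bonds as drawn are C5-C4 and C9-C3, with the single bond C4-C9 between them. The alkene, `[CH2:7]=[C:8](C)[N+](=O)[O-]`, has its one double bond at C7-C8. The product, `COC(=O)[C@:5]12[CH:4]=[CH:9][C@H:3](OC1=O)[C@@:8](C)([N+](=O)[O-])[CH2:7]2`, is one bicyclic molecule that holds every atom of both reactants. Two new bonds stand on the product side: C5-C7 forms and C3-C8 forms. The methylene carbon is bonded to the carbon bearing the ester group, and the carbon bearing the nitro group to the carbon next to the ring oxygen. No bond between two atoms is broken outright. C7-C8 drops to a single bond, C5-C4 drops to a single bond, C9-C3 drops to a single bond, and C4-C9 rises to a double bond. In the product, C5 and C3 are the bridgeheads, linked by the lactone unit, by C4-C9 and by C7-C8. C5 has four carbon neighbours: the ester carbon, the lactone carbonyl carbon, C4 and C7. All energies are electronic energies in the gas phase; the two levels differ in how the energy is computed, not in the structures: the geometries are those of B3LYP-D3(BJ)/def2-SVP; by reaction energy is meant the difference between the separate, relaxed molecules of the two sides. The reaction energy of this step is -26.2 kcal/mol at B3LYP-D3(BJ)/def2-SVP, -32.2 kcal/mol at ωB97M-V/def2-TZVP: a shift of -6.0 kcal/mol. Over 317 counted steps of this class, the shift has a median of -5.2 kcal/mol, eight of ten from -6.4 kcal/mol to -4.2 kcal/mol; this step, one of those counted, lies inside that span. Given a further step of the class, the estimate of the reaction energy at ωB97M-V/def2-TZVP is the value at B3LYP-D3(BJ)/def2-SVP less 5.2 kcal/mol; 1.2 kcal/mol is the margin (how far that span reaches from its median); such a margin covers the move from one level to the other and says nothing of the error left at the second. Applied to this step, the rule turns -26.2 kcal/mol into -31.4 kcal/mol (less 5.2 kcal/mol); the calculation at ωB97M-V/def2-TZVP has -32.2 kcal/mol; the difference, 0.8 kcal/mol, is inside the margin.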